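`FC(F)c1ccc([C:6]2=[CH:4][C:7](=[O:9])[C:3](=[O:2])[O:5]2)cc1`

Two bonds have to break, O5-C3 and C3-C7, and no bond between atoms that are still apart has to form in `FC(F)c1ccc([C:6]2=[CH:4][C:7](=[O:9])[C:3](=[O:2])[O:5]2)cc1>>FC(F)c1ccc([C:6]([CH:4]=[C:7]=[O:9])=[O:5])cc1.[C-:3]#[O+:2]`. The step drawn here, read from left to right, is a loss of carbon monoxide from a furan-2,3-dione to an alpha-oxoketene.

The reactant holds a five-membered ring. Read round that ring, O5 is bonded to C3, C3 to C7, C7 to C4, C4 to C6, and C6 back to O5. C3 and C7 are neighbouring carbonyl carbons, carrying O2 and O9 respectively. C4 carries the one hydrogen of the ring, and C6 carries a phenyl ring with a difluoromethyl group in the para position. That group and its phenyl ring stand outside the bonds drawn as changing. C3 is joined to both O5 and C7, so the loss of both bonds frees C3 with its O2 as `[C-:3]#[O+:2]`. The remaining fragment is `[O:9]=[C:7]=[CH:4][C:6](=[O:5])c1ccc(C(F)F)cc1`, in which C6 keeps the phenyl ring and O5, C7 keeps O9, and C4 keeps its hydrogen. As drawn, O5-C6 rises to a double bond, C7-C4 rises to a double bond, C3-O2 rises to a triple bond, and C4-C6 drops to a single bond. The drawing leaves open the height of the climb, the position of the saddle point and the order of the two cleavages at C3.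

The level is B3LYP-D3(BJ)/def2-SVP in the gas phase and the energies are given in electronic energy, unless something else is named; a barrier is counted from the minimum at the reactant end of the path. The bond orders are of Wiberg's kind, in the IAO basis.

Take the pair of bonds at C3, O5-C3 and C3-C7: at 2% of the stretch of the path in which the bonds change the electronic energy at B3LYP-D3(BJ)/def2-SVP in the gas phase is 5.7 kcal/mol above the minimum at the reactant end of the path, with O5-C3 at 1.48 Å (bond order 0.87), C3-C7 at 1.62 Å (0.83).

Where does the transition state lie? The transition state comes at 49% of the stretch of the path in which the bonds change. And how far have the bond changes come there? Judged by how far the bond changes have come, the transition state is late. How high is that saddle point? The calculation gives a barrier of 28.1 kcal/mol in electronic energy above the minimum at the reactant end of the path at B3LYP-D3(BJ)/def2-SVP in the gas phase. Beside it stands a barrier of 27.8 kcal/mol in electronic energy above the minimum at the reactant end of the path at ωB97M-V/def2-TZVP//B3LYP-D3(BJ)/def2-SVP in the gas phase. The path runs in one stage.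

Do O5-C3 and C3-C7 change together or one after the other? Along the path O5-C3 changes before C3-C7. At what points of the stretch does each bond reach its halfway mark? O5-C3 is half changed at 26% of the stretch of the path in which the bonds change, and C3-C7 is half changed at 43% of that stretch. Which of the two has come further at the saddle point? At the transition state, C3-C7 is less advanced than O5-C3.

Back to O5-C3 and C3-C7: at 100% of the stretch of the path in which the bonds change the electronic energy at B3LYP-D3(BJ)/def2-SVP in the gas phase is 23.0 kcal/mol above the minimum at the reactant end of the path, with O5-C3 at 2.49 Å (bond order 0.07), C3-C7 at 2.72 Å (0.04).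

At 100% of that stretch the path is not yet at its end: the energy there lies 4.2 kcal/mol above the minimum at the product end of the path. The step carries an 18.8 kcal/mol reaction energy in electronic energy between the minima at the two ends of the path at B3LYP-D3(BJ)/def2-SVP in the gas phase.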